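`C/[CH:8]=[S+:9]/[O-:4].CC(C)C(=O)[CH:3]=[CH2:6]`

The bonds I have to make are C8-C3 and O4-C6, and I write the step down at once: `C/[CH:8]=[S+:9]/[O-:4].CC(C)C(=O)[CH:3]=[CH2:6]>>CC(C)C(=O)[C@H:3]1[C@@H:8](C)[S:9][O:4][CH2:6]1`. The step drawn here, read from left to right, is a 1,3-dipolar cycloaddition of a sulfine (a thiocarbonyl oxide) to an alkene.

Now the bookkeeping. C8-C3 is a new bond. O4-C6 is a new bond. C8-S9 drops to a single bond. C3-C6 drops to a single bond. Nothing in the drawing breaks outright.

I read the sulfine next: `C/[CH:8]=[S+:9]/[O-:4]`. C8 carries a methyl group and one hydrogen. C8 is double-bonded to S9. S9 carries the formal positive charge. O4 is joined to S9 and carries the formal negative charge. So C8 and O4 are the two ends of a chain of three atoms.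

Then the alkene: `[CH2:6]=[CH:3]C(=O)C(C)C`. C6 is a methylene end. C3 is double-bonded to C6. C3 also carries one hydrogen and the carbonyl group, and the carbonyl carbon bears an isopropyl group.

Now the product: `CC(C)C(=O)[C@@H:3]1[CH2:6][O:4][S:9][C@@H:8]1C`. The ring has five atoms: C3, C8, S9, O4, C6. C8 keeps its methyl group. C3 keeps the carbonyl group. S9 stands between C8 and O4. O4 is joined to C6. The drawn product carries no formal charges. The drawing marks C3 and C8 as stereocentres.

In the calculation the transition state is endo, with the carbonyl group s-trans to the C3-C6 double bond, and the reacting atoms form a ring of five atoms.

What is open? I write it down plainly. Where does the transition state lie on the path? How high is it? Do the two new bonds change together or one after the other?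

I fix my terms before I touch any energy: unless something else is named, an energy here is an electronic energy at B3LYP-D3(BJ)/def2-SVP in the gas phase, and a barrier is counted from the complex of the two partners. I fix one more term for the bonds: the bond orders are of Wiberg's kind, in the IAO basis.

Now I walk the path from the reactant end. I watch two gaps: the one between C8 and C3, and the one between O4 and C6. I keep the energy and the bond orders beside them. At 3% of the stretch of the path in which the bonds change the electronic energy at B3LYP-D3(BJ)/def2-SVP in the gas phase is 3.2 kcal/mol above the complex of the two partners, with C8-C3 at 2.85 Å (bond order 0.04), O4-C6 at 2.52 Å (0.08).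

I note where the atoms stand and move on. Next I look at the same two gaps further along the path, with the same things beside them. At 51% of that stretch the energy is 13.1 kcal/mol, with C8-C3 at 2.37 Å (bond order 0.29), O4-C6 at 1.96 Å (0.43).

The point at 51% of that stretch is not the path's end: its energy stands 41.8 kcal/mol above the minimum at the product end of the path. The calculation gives a reaction energy in electronic energy between the minima at the two ends of the path at B3LYP-D3(BJ)/def2-SVP in the gas phase that comes to -28.7 kcal/mol.

Where does the transition state lie? The transition state comes at 52% of the stretch of the path in which the bonds change.

And how do I grade that place? Judged by how far the bond changes have come, the transition state is early.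

How high is the climb to it? The step has a barrier of 13.2 kcal/mol in electronic energy above the complex of the two partners at B3LYP-D3(BJ)/def2-SVP in the gas phase. Beside it I place a barrier of 21.6 kcal/mol in electronic energy above the complex of the two partners at ωB97M-V/def2-TZVP//B3LYP-D3(BJ)/def2-SVP in the gas phase.

What does the profile look like as a whole? The path has a single stage.

One question is left, and I keep it plain. Do the two new bonds change together or one after the other? C8-C3 is half changed at 64% of the stretch of the path in which the bonds change, and O4-C6 is half changed at 54% of that stretch. A basis as small as def2-SVP describes oxidised sulfur poorly. This step's reaction energy is better taken from ωB97M-V/def2-TZVP, which on the same geometries gives -24.3 kcal/mol.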